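The forecaster's first thought on seeing the structures was of an alkyl group that would wander. I start where it started, with `[H]/[N:5]=[C:2](N)/[N:1]=[C:9](/C)[CH2:4]C` on one side and `C[C-:9]=[N+:1]=[C:2](N)[NH:5][CH2:4]C` on the other. I read the atoms off. C4 is the methylene carbon of the ethyl group. It is bonded to C9, the imine carbon that also carries a methyl group. C9 is double-bonded to N1. N1 is bonded to C2. C2 carries an amino group and is double-bonded to N5, which bears one hydrogen. In the product the ethyl group sits on N5. C9 is drawn with a negative formal charge and N1 with a positive one.

I commit to the bookkeeping. C4-C9 breaks. C4-N5 forms. That is what the drawings demand.

Now the forecast. The forecaster pictured C4 bound to its old and its new partner in a single event. It reasoned that a saturated carbon cannot bridge two centres cheaply. It thought that the methyl groups on C9 and on C4 would offer no real help. The forecaster argued that the amino group on C2 should steady the positive charge growing on the chain, and it expected some relief for the barrier from that. The forecaster judged that the charge-separated product should lie high above the neutral reactant, and it expected that cost to decide the barrier. The barrier was expected to be very high.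

On the look of the saddle point the forecaster reasoned from the same energy cost. A step so costly should, it thought, have a transition state like the product. It expected the carbon-carbon bond to be largely broken and the carbon-nitrogen bond to be well on its way there. The transition state was guessed to be late.

That is the forecast. I turn to the calculation, geometry to begin with.

I take the new bond. The optimised saddle point has C4-N5 at 2.01 Å at the transition state. The forecast of 2.05 Å for C4-N5 came out 0.04 Å too long, which counts as a hit. For scale I note C4-N5 at 1.45 Å at the product end of the path.

Next, the old bond. It starts with C4-C9 at 1.52 Å at the reactant end of the path. The saddle point shows C4-C9 at 2.40 Å at the transition state. About this distance, the forecast of 2.20 Å for C4-C9 came out 0.20 Å too short.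

Lengths are one measure. I want bond orders too, and I fix their meaning: charges are IAO charges and bond orders are Wiberg bond orders in the IAO basis, at B3LYP-D3(BJ)/def2-SVP. The calculation finds a bond order of 0.47 for C4-N5 at the transition state and a bond order of 0.39 for C4-C9. Turned into progress, C4-N5 stands at 46% of its change in bond order. Likewise, C4-C9 stands at 61% of its change in bond order. And on average the two forming and breaking bonds stand at 53% of their change in bond order. Where does that put the transition state on the path? The blind forecast that the transition state would be late does not hold: the transition state is central.

I check the shape of the path as well: the path runs in one stage. The computed structure comes with a synchronicity of 0.86 at the transition state.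

A glance at the chain between the two ends. In it I find a bond order of 1.50 for C2-N5 at the transition state and a bond order of 1.18 for C2-N1.

Then the charges, each atom beside its own starting value. I begin with C9 with a charge of 0.23 e at the reactant end of the path, and I set next to it C9 with a charge of -0.03 e at the transition state. The migrating carbon goes from C4 with a charge of -0.28 e at the reactant end of the path to C4 with a charge of -0.15 e at the transition state.

Only the energies remain. A convention comes with them: barriers are counted from the minimum at the reactant end of the path; unless something else is named they are given in electronic energy, in the gas phase, at ωB97M-V/def2-TZVP//B3LYP-D3(BJ)/def2-SVP. Between the two minima the calculation gives a 48.4 kcal/mol reaction energy in electronic energy between the minima at the two ends of the path at ωB97M-V/def2-TZVP//B3LYP-D3(BJ)/def2-SVP in the gas phase. How high is the climb to the saddle point? It comes out as a barrier of 97.2 kcal/mol in electronic energy above the minimum at the reactant end of the path at ωB97M-V/def2-TZVP//B3LYP-D3(BJ)/def2-SVP in the gas phase. On that height, the blind forecast of 62.0 kcal/mol for the barrier in electronic energy above the minimum at the reactant end of the path at ωB97M-V/def2-TZVP//B3LYP-D3(BJ)/def2-SVP in the gas phase came out 35.2 kcal/mol too low.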